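Start with what sits on the atoms that react, in the step as drawn: `C[S@@:2](=[O:4])[C:9]1(c2cccnc2)CC[CH2:8]1>>C[S:2][OH:4].c1cncc([C:9]2=[CH:8]CC2)c1`. As drawn, from left to right, this step is a sulfoxide syn elimination. What do you see at sulfur in the reactant? S2 carries a methyl group and the doubly bound oxygen O4, and it is attached to C9. And what is C9? It is a carbon of a four-membered ring, and besides S2 it bears a pyridyl group, bonded through the ring carbon meta to the nitrogen. You will find no hydrogen on C9. Its neighbour in the ring, C8, is a methylene carbon, and one of its two hydrogens is H8. Which bonds change? The C9-S2 and H8-C8 bonds break. What do you get? You get methanesulfenic acid, in which the H8-O4 bond is new and the sulfur-oxygen bond is drawn single, and a cyclobutene, in which C8-C9 rises to a double bond, with the pyridyl group on C9 and one hydrogen on C8. Gas phase, electronic energies, barriers from the reactant at its lowest located minimum; the geometries come from B3LYP-D3(BJ)/def2-SVP. The barrier of this step: 22.4 kcal/mol at B3LYP-D3(BJ)/def2-SVP; 37.4 kcal/mol at ωB97M-V/def2-TZVP; the move, +15.0 kcal/mol. In its class 121 steps are computed alike, median move +12.1 kcal/mol; the middle eight tenths reach from +10.0 kcal/mol to +14.5 kcal/mol: this step lies over the upper end of that span. For a next step computed alike expect the barrier at ωB97M-V/def2-TZVP within 2.4 kcal/mol of its barrier at B3LYP-D3(BJ)/def2-SVP plus the class's median: in the class itself that held for eight of ten or more of the steps. With nothing added this step's barrier at B3LYP-D3(BJ)/def2-SVP lies 15.0 kcal/mol from the one at ωB97M-V/def2-TZVP; the class's median brings it to 34.5 kcal/mol, which is 2.9 kcal/mol off: outside the allowance. None of the 121 steps counted is this step.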